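In `CS[C:10]1=[C:5](C)[C@:7]2(C)[N:11]=[N:8][C@H:4]1[N:3]=[N:2]2>>CS[c:10]1[cH:4][n:8][n:11][c:7](C)[c:5]1C.[N:3]#[N:2]`, a methyl group sits on C7 and a hydrogen on C4, the two carbons whose bonds to nitrogen break; next to them, C5 bears a methyl group and C10 a methylthio group. As drawn, from left to right, this step is a retro-Diels-Alder loss of dinitrogen from the bicyclic adduct of an azine and an alkyne. The reactant, `CS[C:10]1=[C:5](C)[C@:7]2(C)[N:11]=[N:8][C@H:4]1[N:3]=[N:2]2`, is a bicycle of eight ring atoms, with three bridges of two atoms each strung between two bridgehead carbons. C7 and C4 are those bridgeheads: N2 and N3 form one bridge between them, N11 and N8 a second, C5 and C10 the third, and each bridge is drawn as a double bond. The product side holds two molecules. One is `CS[c:10]1[cH:4][n:8][n:11][c:7](C)[c:5]1C`, a substituted pyridazine, whose ring of six atoms has N8 and N11 adjacent. The other is `[N:3]#[N:2]`, dinitrogen, built from N2 and N3. Two bonds break, C7-N2 and N3-C4, and no pair of atoms unbonded in the reactant becomes bonded. N2-N3, a double bond in the reactant, rises to the triple bond of dinitrogen. C7-N11, C7-C5, C4-N8 and C4-C10, drawn single in the reactant, gain double-bond character in the ring of the product, and N8-N11 and C5-C10, drawn double in the reactant, lose double-bond character. C4 and C7, each bonded to four atoms in the reactant, are each bonded to three in the product. The two reaction energies told here are taken between the separate, relaxed molecules of the two sides, as the product side's energy less the reactant side's; geometries, harmonic frequencies and energies are all computed at B3LYP-D3(BJ)/def2-SVP in the gas phase; the class is one in which one molecule becomes two; 298.15 K, every species an ideal gas at 1 atm. This step's reaction energy is -59.4 kcal/mol in electronic energy and -72.4 kcal/mol in free energy: a correction of -13.0 kcal/mol. -12.1 kcal/mol is the entropy term by itself: splitting one molecule into two trades vibration for translation and rotation; the rest of the correction, -0.9 kcal/mol, is zero-point energy and thermal enthalpy. Over all 8,144 computed steps in which one molecule becomes two, whatever their class, none larger than 24 non-hydrogen atoms, the corrections centre on a median of -15.1 kcal/mol, with four in five between -17.1 kcal/mol and -13.3 kcal/mol; for a step whose class is not counted, that gives: electronic reaction energy less 15.1 kcal/mol, margin 2.0 kcal/mol. The margin is too narrow for some kinds of splitting, though, which take off about 18 kcal/mol. In this one class 44 steps are counted: median correction -13.4 kcal/mol, four fifths of them between -14.2 kcal/mol and -13.1 kcal/mol; the step told here stands over that range. For a further step of the class: take 13.4 kcal/mol off its electronic reaction energy to obtain the one in free energy; margin 0.8 kcal/mol (how far that range reaches from its median); neither margin says how accurate a reaction energy is at this level: each measures the spread of the correction. The coarser rule, worked on this step, gives -74.5 kcal/mol where the calculation has -72.4 kcal/mol: 2.1 kcal/mol apart, outside the coarser rule's margin of 2.0 kcal/mol. By the class's rule the estimate is -59.4 kcal/mol less 13.4 kcal/mol, or -72.8 kcal/mol: a gap of 0.4 kcal/mol to the computed -72.4 kcal/mol, inside that rule's margin of 0.8 kcal/mol; on this step the class's rule is the closer of the two; a step beyond the end of the class's range that lies nearer the median can still lie inside the class's margin, which is that range's longer side.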